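How high is the barrier for this step? We put the whole step on the board, start and end together: `[RhH2+:6]<-1<-2(<-[OH]C)(<-[CH:1](=[CH2:5]2)c2c(=O)[nH]c(=O)n(c2)[C@@H]2C[C@@H](O)[C@@H](CO)OC2)<-[P:4](c2ccccc2)(CCC[P:2]1(c1ccccc1)c1ccccc1)c1ccccc1>>[RhH+:6]<-1(<-[OH]C)([C@@H:1]([CH3:5])c2c(=O)[nH]c(=O)n([C@@H]3C[C@@H](O)[C@H](OC3)CO)c2)<-[P:4](c2ccccc2)(c2ccccc2)CCC[P:2]1(c1ccccc1)c1ccccc1` The source of both energies and geometries is OrbMol v2 (a neural network potential). Arrows in the drawing mark atoms through which ligands lend electrons to the metal, and neighbouring carbons with arrows are held side-on as one unit. What happens here is a hydride shift from a cationic rhodium dihydride to the end carbon of a bound alkene.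

We walk around the metal at the start. Rh6 carries two hydrogens, H6 and an unlabelled one, and the unlabelled one stays on the metal throughout. C1 and C5 sit on Rh6 side-on as the alkene. The ligands on Rh6 at the start include bis(diphenylphosphino)propane and methanol. P2 and P4 close a chelate ring of six atoms with Rh6, and each phosphorus carries two phenyl groups. C1 bears a six-membered ring with two carbonyl groups and two ring nitrogens. One of those nitrogens links to a second six-membered ring, which holds one oxygen, a hydroxy group and a hydroxymethyl group. The complex is a cation with one charge, taken without a counterion. One arrangement of the ligands was computed.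

In the end drawing, C1 is bonded to Rh6 and C5 has become a methyl group. C5-H6 forms, and Rh6-H6 and Rh6-C5 pass into an agostic contact. Does the end drawing tell us everything about that methyl group? At the end H6 and C5 are held by Rh6 in an agostic contact that is not drawn. Must the alkene turn before H6 can reach C5? The alkene starts lined up with the bond from Rh6 to H6, so no turn is in the barrier.

Now we follow the three points, starting with the atoms that carry the change. Before the step Rh6-H6 is 1.58 Å, at the saddle point 1.62 Å, after the step 1.86 Å. Rh6-C5 is 2.26 Å before the step, 2.24 Å in the transition state and 2.32 Å after the step. C5-H6 is 1.18 Å after the step. No length is given for C5-H6 in the transition state, where the method is less sure. Does H6 swing toward C5 as it leaves? Before the step the angle Rh6-H6-C5 is 76°, at the saddle point about 90°, after the step 97°. How far does C1-C5 stretch? C1-C5 passes from 1.38 Å before the step to 1.42 Å at the saddle and to 1.50 Å after the step. How does C1 settle on the metal? At the saddle point Rh6-C1 is 2.18 Å, after the step 2.07 Å. What do the two phosphorus atoms do meanwhile? Rh6-P2 is 2.36 Å before the step, 2.32 Å in the transition structure and 2.23 Å after the step. Rh6-P4 goes from 2.26 Å through 2.29 Å at the saddle to 2.34 Å.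

We turn to the energies. OrbMol v2 was fitted to ωB97M-V/def2-TZVPD, and a small network taught at this level on like steps corrected the electronic energies. The electronic energies include no zero-point energy, while a hydrogen moves in this step. Numbers mean gas-phase electronic energy, counted from the starting minimum. The profile climbs to a saddle point 2.1 kcal/mol above the start. The barrier is that of one starting conformer. The same profile gives a return barrier of 6.3 kcal/mol. Counted from the start, the final form is 4.2 kcal/mol lower. One barrier of the step, forward or back, is near the error of the method.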